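`C[C:10]1=[CH:4][CH2:11][C:8](c2ccoc2)=[CH:1][CH2:9]1`

What has to be made and broken at H11 and H9 in `C[C:10]1=[CH:4][CH2:11][C:8](c2ccoc2)=[CH:1][CH2:9]1>>C[c:10]1[cH:4][cH:11][c:8](-c2ccoc2)[cH:1][cH:9]1.[H][H]`?

The step drawn here, read from left to right, is a loss of dihydrogen from a cyclohexa-1,4-diene to an arene.

Start with the bonds that must change. One bond forms, H11-H9, and it joins two hydrogens that begin on different carbons of the ring. Two bonds break: H11-C11 and C9-H9. C11 and C9 are the two methylene carbons of the six-membered ring, and each carries two hydrogens as drawn; H11 is one of the pair on C11, and H9 is one of the pair on C9. The reactant is that ring with its two double bonds, C4-C10 and C1-C8, a methyl group on C10 and a furan ring on C8. The two substituted carbons, C8 and C10, stand opposite each other in the ring. On the product side stand two separate molecules. One is a benzene ring carrying the methyl group and the furan ring at opposite positions, with one hydrogen on C11 and one on C9. The other is dihydrogen, made of H11 and H9. In the arene, C11-C4, C11-C8, C10-C9 and C9-C1, all single in the reactant, gain double-bond character, while C4-C10 and C1-C8, double in the reactant, become ring bonds of the arene.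

A reaction energy here is the product side's energy less the reactant side's, taken between the separate, relaxed molecules of the two sides; energies, geometries and harmonic frequencies alike come from B3LYP-D3(BJ)/def2-SVP, gas phase; throughout this class one molecule becomes two; free energies are for ideal gases at 298.15 K, each species at 1 atm. A correction of -15.5 kcal/mol leads from this step's reaction energy of 1.1 kcal/mol in electronic energy to -14.4 kcal/mol in free energy. The entropy term alone comes to -9.7 kcal/mol: two molecules move and turn freely where one did, and what was vibration is now free motion; beside the entropy term stands -5.8 kcal/mol of zero-point energy and thermal enthalpy. Across all classes, over 8,144 computed steps in which one molecule becomes two (none larger than 24 non-hydrogen atoms), the corrections centre on a median of -15.1 kcal/mol, with four in five between -17.1 kcal/mol and -13.3 kcal/mol; a step of an unknown class can go by this: take 15.1 kcal/mol off its electronic reaction energy, give or take 2.0 kcal/mol. The margin is too narrow for some kinds of splitting, though, which take off about 18 kcal/mol. Counting this class alone, 117 steps give a median correction of -13.8 kcal/mol, four in five between -15.3 kcal/mol and -13.3 kcal/mol; this step's own correction lies under that range. With the class known, take 13.8 kcal/mol off a further step's electronic reaction energy to get the one in free energy, with a margin of 1.5 kcal/mol, that range's farthest reach from its median; neither margin says how accurate a reaction energy is at this level: each measures the spread of the correction. For this step the count of molecules alone leads to -14.0 kcal/mol, the calculation to -14.4 kcal/mol: a gap of 0.4 kcal/mol, inside the count's margin of 2.0 kcal/mol. The class's rule, worked likewise: 1.1 kcal/mol less 13.8 kcal/mol gives -12.7 kcal/mol, 1.7 kcal/mol from the computed -14.4 kcal/mol, outside the class's margin of 1.5 kcal/mol; here the coarser rule comes nearer.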